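Seeing `COC(=O)[N-:5][N+:2](C)=[CH2:3].C[C:1]#[C:9]c1ncco1>>COC(=O)[N:5]1[N:2](C)[CH2:3][C:1](C)=[C:9]1c1ncco1`, the forecaster thought of a three-atom chain running from C3 through N2 to N5 that would add across the triple bond of the other molecule. The step drawn here, read from left to right, is a 1,3-dipolar cycloaddition of an azomethine imine to an alkyne. Partner A is `[CH2:3]=[N+:2](C)[N-:5]C(=O)OC`, which bears N2, C3 and N5, and partner B is `C[C:1]#[C:9]c1ncco1`, which bears C1 and C9. The ester group stands on N5, the methyl group on C1 and the oxazolyl ring on C9. Two bonds form, C3-C1 and N5-C9. The ring of the product has five members.

Which end of each partner should meet which? The forecaster judged N5 the nucleophilic end of the chain. It expected the neighbouring ester group to damp the negative charge there. It judged C3 the electrophilic end, with the positive character of the iminium. On the alkyne, the forecaster reasoned that the oxazolyl ring would stabilise negative charge on C9. It mistakenly concluded that C1, with its methyl group, should be the more nucleophilic alkyne carbon, whereas such an acceptor ring makes C1 the electrophilic one.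

What should that mean for the lengths? The forecaster expected the carbon-carbon bond to lead and the nitrogen-carbon bond to trail. C3-C1 should therefore be clearly the shorter of the two at the transition state.

How much should the climb cost? The forecaster reasoned that an alkyne should be a more reluctant partner than an alkene. It expected the methyl group on C1 to add to the cost, and it expected the ester group to weaken the nucleophilic character of N5. Against that, it argued from its mistaken view of the alkyne's polarity that push and pull between the nitrogen end and the carbon bearing the oxazolyl ring should keep the cost in check.

And where on the path should the transition state lie? The forecaster reasoned that two strong sigma bonds would form in a strongly exothermic step. It concluded that both new bonds should still be long at the transition state, which would make that transition state early.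

Now the calculation, starting with the saddle point itself. The optimised structure has a single imaginary frequency of 326i cm-1. Of the stretching of the two forming bonds in the imaginary mode, C3-C1 makes up 85%.

Next, the geometry of that structure. The carbon-carbon contact comes out with C3-C1 measuring 2.17 Å at the transition state. The forecast of 2.20 Å for C3-C1 turned out 0.03 Å too long, which counts as a hit. The nitrogen-carbon contact comes out with N5-C9 measuring 2.43 Å. The forecast of 2.45 Å for N5-C9 turned out 0.02 Å too long, which counts as a hit. In the finished ring the calculation has C3-C1 measuring 1.52 Å at the product end of the path, beside N5-C9 measuring 1.42 Å.

How high is the climb? Energies are given in electronic energy with zero-point energy at M06-2X/def2-TZVP//B3LYP-D3(BJ)/def2-SVP in the gas phase and a barrier is counted from the complex of the two partners, unless something else is named. On the geometries optimised at B3LYP-D3(BJ)/def2-SVP, the saddle point's and those of the minima on both sides, the barrier in electronic energy with zero-point energy above the complex of the two partners in the gas phase comes to 12.2 kcal/mol at B3LYP-D3(BJ)/def2-SVP, 13.7 kcal/mol at B3LYP-D3(BJ)/def2-TZVP, 14.5 kcal/mol at M06-2X/6-311+G(d,p), 14.8 kcal/mol at ωB97M-V/def2-TZVP and 15.6 kcal/mol at M06-2X/def2-TZVP. The blind forecast of 18.0 kcal/mol for the barrier in electronic energy with zero-point energy above the complex of the two partners at M06-2X/def2-TZVP//B3LYP-D3(BJ)/def2-SVP in the gas phase turned out 2.4 kcal/mol too high.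

Does a continuum medium move this barrier? Going from the gas phase to the SMD (solvation model based on density) continuum model of toluene at B3LYP-D3(BJ)/def2-SVP, in electronic energy, moves the barrier, counted from the complex of the two partners, by 0.7 kcal/mol: the two values count as about the same. Going from the gas phase to the SMD (solvation model based on density) continuum model of acetonitrile at B3LYP-D3(BJ)/def2-SVP, in electronic energy, raises the barrier, counted from the complex of the two partners, by 1.2 kcal/mol. For the step as a whole, the calculation has a reaction energy of -49.1 kcal/mol between the minima at the two ends of the path, in electronic energy with zero-point energy at M06-2X/def2-TZVP//B3LYP-D3(BJ)/def2-SVP in the gas phase.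

What passes between the partners on the way up? Their frontier orbitals stand apart by a gap of 5.0 eV from the HOMO of partner A to the LUMO of partner B at B3LYP-D3(BJ)/def2-SVP. In the opposite pairing there is a gap of 4.8 eV from the HOMO of partner B to the LUMO of partner A at B3LYP-D3(BJ)/def2-SVP. The bond orders are of Wiberg's kind, in the IAO basis and the charges are IAO charges, at B3LYP-D3(BJ)/def2-SVP. Partner A has given up 0.05 e of charge at the transition state, and partner B has taken up 0.05 e of charge at the transition state.

The last question is how far the bonds have come at the saddle point. The new bonds show a bond order of 0.33 for C3-C1 at the transition state and a bond order of 0.18 for N5-C9. The old bonds of the two partners show a bond order of 1.40 for C3-N2 and a bond order of 2.42 for C1-C9. C3-C1 has covered 33% of the way to its product bond order. N5-C9 has covered 17% of the way to its product bond order. Along the path N5-C9 lags behind C3-C1. On average the two forming bonds stand at 25% of their change in bond order at the transition state. The blind forecast that the transition state would be early holds: this is an early transition state.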